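`C/[CH:9]=[CH:7]/[CH:3]=[CH2:6].NC(=O)[CH:1]=[CH2:5]`

Let us start with the bonds. C6-C1 forms and C9-C5 forms, and these two new bonds join the diene `[CH2:6]=[CH:3]/[CH:7]=[CH:9]/C` to the amide-bearing alkene `[CH2:5]=[CH:1]C(N)=O`. Within the diene, C6-C3 drops to a single bond and C7-C9 drops to a single bond, while C3-C7 rises to a double bond. In the alkene, C1-C5 drops to a single bond. We write it all out with labels as `C/[CH:9]=[CH:7]/[CH:3]=[CH2:6].NC(=O)[CH:1]=[CH2:5]>>C[C@@H:9]1[CH:7]=[CH:3][CH2:6][C@@H:1](C(N)=O)[CH2:5]1`. The product `C[C@@H:9]1[CH:7]=[CH:3][CH2:6][C@@H:1](C(N)=O)[CH2:5]1` is a six-membered carbocycle with the methyl group on C9 and the amide group on C1.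

At the saddle point the reacting atoms form a ring of six atoms, the diene is s-cis, and the approach is exo. We located that saddle point, and the minima on both sides of it, at B3LYP-D3(BJ)/def2-SVP in the gas phase. Every other level we bring in is a single point on those structures.

Now we need a convention for the energies: unless something else is named, an energy here is an electronic energy at B3LYP-D3(BJ)/def2-SVP in the gas phase, and a barrier is counted from the separated molecules.

What is open? How high is the barrier of this step, and how does the number depend on the level that we name beside it? What does each change of level do to it?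

We take the shifts one level at a time, beginning with the closest relative by name. As the calculation has it, in electronic energy in the gas phase, the change from B3LYP-D3(BJ)/def2-SVP to B3LYP/def2-SVP//B3LYP-D3(BJ)/def2-SVP raises the barrier, counted from the separated molecules, by 9.7 kcal/mol. Next on the board, in electronic energy in the gas phase, the change from B3LYP-D3(BJ)/def2-SVP to PBE0-D3(BJ)/def2-SVP//B3LYP-D3(BJ)/def2-SVP lowers the barrier, counted from the separated molecules, by 2.0 kcal/mol. For the third level, in electronic energy in the gas phase, the change from B3LYP-D3(BJ)/def2-SVP to M06-2X/6-311+G(d,p)//B3LYP-D3(BJ)/def2-SVP raises the barrier, counted from the separated molecules, by 3.3 kcal/mol. And for the fourth, in electronic energy in the gas phase, the change from B3LYP-D3(BJ)/def2-SVP to ωB97X-D/def2-TZVP//B3LYP-D3(BJ)/def2-SVP raises the barrier, counted from the separated molecules, by 7.1 kcal/mol.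

With the shifts written down, we put the barriers themselves beside them, in the same order. At the geometry's own level we have a barrier of 11.5 kcal/mol in electronic energy above the separated molecules at B3LYP-D3(BJ)/def2-SVP in the gas phase. The single point that comes next yields a barrier of 21.2 kcal/mol in electronic energy above the separated molecules at B3LYP/def2-SVP//B3LYP-D3(BJ)/def2-SVP in the gas phase. Then we write a barrier of 9.4 kcal/mol in electronic energy above the separated molecules at PBE0-D3(BJ)/def2-SVP//B3LYP-D3(BJ)/def2-SVP in the gas phase. Below it stands a barrier of 14.7 kcal/mol in electronic energy above the separated molecules at M06-2X/6-311+G(d,p)//B3LYP-D3(BJ)/def2-SVP in the gas phase. The column closes with a barrier of 18.5 kcal/mol in electronic energy above the separated molecules at ωB97X-D/def2-TZVP//B3LYP-D3(BJ)/def2-SVP in the gas phase.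

The reaction energies get a column of their own. The computed value at the geometry's own level is a -43.5 kcal/mol reaction energy in electronic energy between the separate, relaxed molecules of the two sides at B3LYP-D3(BJ)/def2-SVP in the gas phase. Beside it we note a -35.1 kcal/mol reaction energy in electronic energy between the separate, relaxed molecules of the two sides at B3LYP/def2-SVP//B3LYP-D3(BJ)/def2-SVP in the gas phase. The next entry is a -53.6 kcal/mol reaction energy in electronic energy between the separate, relaxed molecules of the two sides at PBE0-D3(BJ)/def2-SVP//B3LYP-D3(BJ)/def2-SVP in the gas phase. After that we have a -45.0 kcal/mol reaction energy in electronic energy between the separate, relaxed molecules of the two sides at M06-2X/6-311+G(d,p)//B3LYP-D3(BJ)/def2-SVP in the gas phase. The remaining entry is a -44.6 kcal/mol reaction energy in electronic energy between the separate, relaxed molecules of the two sides at ωB97X-D/def2-TZVP//B3LYP-D3(BJ)/def2-SVP in the gas phase.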